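Groups at the reacting atoms, straight from the drawing: `C/[CH:2]=[C:7](/C)N.N[CH2:8][CH:1]=O>>C[C@@H:2]([CH:1]=O)[C@:7](C)(N)[CH2:8]N`. The steps of its class are taken from two public data sets and computed anew: those in which the same pattern of bonds between the same elements forms, breaks and changes in order. The first molecule is a chain of four carbons with its double bond between C2 and C7. C2 carries one hydrogen and a methyl group; C7 carries a methyl group and an amino group. The drawing also fixes the geometry of that double bond. The partner is aminoacetaldehyde, a chain of two carbons. C1 is the aldehyde carbon, with its oxygen and one hydrogen, and C8 is the methylene carbon attached to it, which bears an amino group. Nitrogen therefore sits on two of the reacting atoms, C7 and C8, and oxygen on one, C1, while C2 has a methyl group and no heteroatom. All the drawn species are neutral open chains.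

All the bonds that change join these four carbons. Two bonds form and one breaks. C8-C1 breaks, which parts the aldehyde carbon from the methylene carbon. C8-C7 forms, C1-C2 forms, and C7-C2 drops to a single bond. At the saddle point the reacting atoms C1, C2, C7 and C8 form a ring of four atoms. The aldehyde group stays intact, and each amino group stays on its own carbon. In the product, C2 bears a formyl group beside its methyl group and hydrogen, and C7 bears an aminomethyl group beside its methyl and amino groups. Both C2 and C7 are drawn as stereocentres with a defined configuration.

Gas phase, electronic energies, barriers from the separated molecules; the geometries come from B3LYP-D3(BJ)/def2-SVP. 47.9 kcal/mol at B3LYP/def2-SVP, 39.1 kcal/mol at B3LYP-D3(BJ)/def2-SVP: this step's barrier moves by -8.8 kcal/mol between the two. Over 189 steps of the class, computed alike, that change has a median of -7.1 kcal/mol; its middle eight tenths run from -8.6 kcal/mol to -5.6 kcal/mol: this step lies under the lower end of that span. In eight of ten or more of these steps the class's median, added to the barrier at B3LYP/def2-SVP, gave the barrier at B3LYP-D3(BJ)/def2-SVP to within 1.5 kcal/mol: on a next step of the class computed alike allow for that much. This step's own sum, 40.8 kcal/mol, misses its barrier at B3LYP-D3(BJ)/def2-SVP by 1.7 kcal/mol: more than the allowance; with nothing added the two barriers lie 8.8 kcal/mol apart; this step is itself among the 189 steps counted.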